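`C[C:5]#[C:1]C.Fc1c(F)c(F)c([S:6][OH:7])c(F)c1F>>C/[CH:5]=[C:1](\C)[S@:6](c1c(F)c(F)c(F)c(F)c1F)=[O:7]`

`C[C:5]#[C:1]C.Brc1ccc([S:6][OH:7])cc1>>C/[CH:5]=[C:1](\C)[S@:6](c1ccc(Br)cc1)=[O:7]`

One class holds both reactions shown: taken from left to right as drawn, either one is a syn addition of a sulfenic acid to an alkyne over five centres, giving the vinyl sulfoxide.

Both reactions start from the same alkyne, a chain of four carbons in which C1 and C5 are joined by a triple bond and each carries one methyl group. Both also use the same reacting unit in the sulfenic acid: S6 is bonded to O7, and O7 is bonded to H7. In the pentafluorophenyl member and in the 4-bromophenyl member alike, these two molecules stand on the left-hand side, and one molecule, the vinyl sulfoxide, stands on the right-hand side. The right-hand side has two bonds that the left-hand side lacks: C5-H7 and C1-S6. The bond O7-H7 is gone. The bond C5-C1 is drawn triple on the left-hand side and double on the right-hand side, and the sulfur-oxygen bond is drawn single on the left-hand side and double on the right-hand side.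

The one group that is changed is the aryl group on S6. In the pentafluorophenyl member, it is a benzene ring with fluorine on each of the five carbons that do not carry S6. In the 4-bromophenyl member, it is a benzene ring with bromine on the carbon opposite the one bonded to S6. On both sides of each reaction, a ring carbon of this group is bonded directly to S6, an atom whose bonds change, and the halogen atoms stand on the ring, further off.

The four numbers rest on the structures optimised at B3LYP-D3(BJ)/def2-SVP; both reaction energies are defined alike: the difference between the separate, relaxed molecules of the two sides, with the left-hand side subtracted; neither the kind of energy nor the medium changes: each number is an electronic reaction energy in the gas phase; reaction energies are ranked with their signs, the more negative being the lower, and not ranked at 1.0 kcal/mol or less apart.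

For the reaction energy at B3LYP/def2-SVP the calculation returns -10.7 kcal/mol for the pentafluorophenyl member and -13.3 kcal/mol for the 4-bromophenyl member, so that the 4-bromophenyl member lies 2.6 kcal/mol lower.

At B3LYP-D3(BJ)/def2-SVP, -19.3 kcal/mol is computed as the reaction energy of the pentafluorophenyl member, -21.9 kcal/mol as that of the 4-bromophenyl member: a difference of 2.6 kcal/mol, and the 4-bromophenyl member lies lower.

Subtracting the pentafluorophenyl member's reaction energy from the 4-bromophenyl member's gives the energy of a formal exchange: the 4-bromophenyl member's reaction forwards, the pentafluorophenyl member's backwards.

The shifts from B3LYP/def2-SVP to B3LYP-D3(BJ)/def2-SVP are -8.6 kcal/mol (the pentafluorophenyl member) and -8.6 kcal/mol (the 4-bromophenyl member): the difference stays at -2.6 kcal/mol, the same to the tenth.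

For this class the count runs over 217 pairs, which draw on 172 reactions: the median shift of a reaction energy is 6.9 kcal/mol in size, the median change of a difference 0.4 kcal/mol; eight in ten differences change by 0.9 kcal/mol or less; a lower member can be named at B3LYP/def2-SVP in 141 pairs: at B3LYP-D3(BJ)/def2-SVP the same member is lower in 129, the other in none, and the call is too close in 12; that count includes this pair.

Looking ahead to the next pair of this class, the difference at B3LYP/def2-SVP is kept as the estimate at B3LYP-D3(BJ)/def2-SVP, with 0.9 kcal/mol either way covering eight cases out of ten; of the 141 ranked pairs the ranking survives in 129; for a single reaction energy the median shift is 6.9 kcal/mol, two times the difference's 0.4 kcal/mol or more; the accuracy of either level is not what these counts test.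

In this pair the difference is the same to the tenth at both settings, within the rule's 0.9 kcal/mol; and the 4-bromophenyl member keeps the lower reaction energy from B3LYP/def2-SVP to B3LYP-D3(BJ)/def2-SVP.

How often such an estimate holds was counted on some computed cases of the class; for further cases it may hold less often.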